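`C[C:3](=[O:8])/[CH:4]=[CH:2]\[O:6][CH:1]=O>>C/[C:3]([O:8][CH:1]=O)=[CH:4]/[CH:2]=[O:6]`

`C[C:3](=[O:8])/[CH:4]=[CH:2]\[O:6][C:1](=O)c1cccc(Cl)c1>>C/[C:3]([O:8][C:1](=O)c1cccc(Cl)c1)=[CH:4]/[CH:2]=[O:6]`

Each of the two reactions drawn here, read from left to right, is a 1,5-shift of an acyl group between the two oxygens of an enol ester of a 1,3-dicarbonyl compound.

Same in both reactions: the backbone. C3 carries a methyl group and O8 as its carbonyl oxygen, and it is bonded to C4. C4 is double-bonded to C2, C2 carries O6, and O6 is the ester oxygen bonded to the acyl carbon C1. C1 has its own carbonyl oxygen as well, and that oxygen stays on C1 in both drawings.

The drawn bond changes are also shared: O8-C1 forms and O6-C1 breaks. Along the chain, O8-C3 drops to a single bond, C3-C4 rises to a double bond, C4-C2 drops to a single bond, and C2-O6 rises to a double bond.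

Now the difference. The hydrogen member has a hydrogen on C1, which makes its reactant a formyl ester of the enol. The 3-chlorophenyl member has a benzene ring on C1, with chlorine at the ring position meta to the carbon bonded to C1. This group is the one change between the members, and it stands directly on C1, the atom that holds both the forming bond and the breaking bond.

Products: in each member, C1 with its group and its carbonyl oxygen is bonded to O8. O8 is now the enol oxygen on C3, C3 keeps its methyl group and is double-bonded to C4, and C2 with O6 ends the chain as an aldehyde.

The numbers compared are barriers at B3LYP-D3(BJ)/def2-SVP in the gas phase; either member's barrier starts from the reactant at its lowest located minimum; each structure is optimised at B3LYP-D3(BJ)/def2-SVP, and the harmonic frequencies are computed on it at the same level; gaps of 1.0 kcal/mol or less are left uncalled; the free energies are for 298.15 K, each molecule taken as an ideal gas at 1 atm.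

In electronic energy the calculation gives 14.5 kcal/mol for the hydrogen member and 18.9 kcal/mol for the 3-chlorophenyl member, a gap of 4.4 kcal/mol with the hydrogen member as the lower.

In free energy the barrier is 15.0 kcal/mol for the hydrogen member and 19.1 kcal/mol for the 3-chlorophenyl member: the two lie 4.1 kcal/mol apart, and the hydrogen member has the lower barrier.

Between electronic energy and free energy the two barriers move by +0.5 kcal/mol (the hydrogen member) and +0.2 kcal/mol (the 3-chlorophenyl member); taken as the 3-chlorophenyl member's barrier less the hydrogen member's, the gap is +4.4 kcal/mol in electronic energy and +4.1 kcal/mol in free energy, a move of 0.3 kcal/mol.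

Taking the counted pairs of the class together, 311 pairs of 235 reactions, by size, the median move is 0.6 kcal/mol for a barrier and 0.4 kcal/mol for a gap, and eight gaps of ten move by 0.7 kcal/mol or less; of the 175 pairs whose gap is called in electronic energy, the order in free energy is the same in 148, the reverse in none and too close to call in 27; the count takes in this pair too.

Should a further pair of this class come up, carry the gap over from electronic energy to free energy unchanged and allow 0.7 kcal/mol, which covers eight cases of ten; a single barrier moves further, though by less than twice as much: 0.6 kcal/mol in the median against 0.4 kcal/mol; these numbers leave aside how near the harmonic treatment comes to the truth.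

The gap of this pair moves by 0.3 kcal/mol, which lies within the 0.7 kcal/mol that covers eight cases of ten; the hydrogen member has the lower barrier in electronic energy and in free energy alike: the order holds.

How often such an estimate holds was counted on some computed cases of the class; for further cases it may hold less often.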